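`O=[C:2]=[CH:5]F.CC(C)(C)[CH:9]=[O:6]`

Fluorine and one hydrogen sit on C5 of the ketene `O=[C:2]=[CH:5]F`, and next to C5 stands C2, the central ketene carbon, double-bonded to C5 on one side and to its oxygen on the other. A tert-butyl group and one hydrogen sit on C9 of the aldehyde `CC(C)(C)[CH:9]=[O:6]`, and C9 is double-bonded to the carbonyl oxygen O6. The right-hand side is a single molecule, `CC(C)(C)[C@H:9]1[C@H:5](F)[C:2](=O)[O:6]1`. The step drawn here, read from left to right, is a [2+2] cycloaddition of a ketene with a carbonyl compound to a beta-lactone.

Two bonds are new on the product side. C5-C9 forms between the fluorine-bearing carbon of the ketene and the carbonyl carbon of the aldehyde. C2-O6 forms between the central ketene carbon and the aldehyde oxygen, and this bond closes the ring. C5-C2 drops to a single bond, and C9-O6 drops to a single bond. The product has a four-membered ring made of three carbons and one oxygen. Within that ring, C2 is the carbonyl carbon of the lactone and O6 is the ring oxygen of its ester group. C5 and C9 are neighbours, and each is drawn with a defined configuration.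

By reaction energy is meant the difference between the separate, relaxed molecules of the two sides; the energies are electronic, in the gas phase; the geometries come from B3LYP-D3(BJ)/def2-SVP and stay the same at both levels. At M06-2X/def2-TZVP this step's reaction energy is -44.1 kcal/mol; at ωB97M-V/def2-TZVP it is -45.4 kcal/mol; the shift is -1.3 kcal/mol. For this class (383 counted steps), shifts run from -2.2 kcal/mol to -1.2 kcal/mol in eight cases of ten, with a median of -1.7 kcal/mol; this step, one of those counted, lies inside that span. Given a further step of the class, take 1.7 kcal/mol off the value at M06-2X/def2-TZVP, and the result estimates that step's reaction energy at ωB97M-V/def2-TZVP, usually to within 0.5 kcal/mol, that span's farthest reach from its median; the margin tells how well the one level can stand in for the other in this class, not how accurate either is. Worked on this step, -44.1 kcal/mol less 1.7 kcal/mol makes -45.8 kcal/mol; at ωB97M-V/def2-TZVP the calculation gives -45.4 kcal/mol, 0.4 kcal/mol away, inside the margin.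

How often such an estimate holds was counted on some computed cases of the class; for further cases it may hold less often.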